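At the reactant end of the path, before any bond has started to change, there is one molecule, an ester of acetic acid. The step as drawn runs `C[C:4](=[O:5])[O:2][CH2:1][C@H:3](C)C(F)(F)F>>C[C:4]([OH:5])=[O:2].C[C:3](C(F)(F)F)=[CH2:1]`. The step drawn here, read from left to right, is an ester pyrolysis (syn elimination of an acid from a carboxylic or carbonic ester).

In the labelled ester `C[C:4](=[O:5])[O:2][CH2:1][C@H:3](C)C(F)(F)F`, C4 is the carbonyl carbon: it carries a methyl group, the doubly bonded oxygen O5 and the singly bonded oxygen O2. O2 links C4 to the methylene carbon C1. C1 carries two hydrogens and is bonded to C3, the neighbouring carbon of the alcohol part. Besides C1, C3 carries a methyl group, a trifluoromethyl group and the hydrogen H3. These four different groups make C3 a stereocentre, and the ester is drawn with one defined configuration. The hydrogen on the carbon next to the oxygen-bearing methylene is therefore H3, and it stands on the same carbon as the trifluoromethyl group.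

One molecule goes in and two come out: acetic acid `C[C:4](=[O:2])[OH:5]` and the alkene `[CH2:1]=[C:3](C)C(F)(F)F`. Reading the labels across the arrow gives the changes of bonding. H3 moves from C3 to O5: the H3-C3 bond breaks and the H3-O5 bond forms. The C1-O2 bond breaks as well, and this parts the alcohol portion from the acid portion. C3-C1 rises to a double bond. C1 becomes the methylene end of the alkene, and C3 becomes its inner carbon, bearing the methyl and trifluoromethyl groups. In the alkene C3 bears no hydrogen and no stereocentre remains. In the acid portion, O2-C4 rises to a double bond and C4-O5 drops to a single bond, so the two oxygens exchange their roles: O5, the carbonyl oxygen of the ester, is the hydroxyl oxygen of the acid, and O2, the linking oxygen of the ester, is the carbonyl oxygen of the acid. The methyl group on C4, the methyl group on C3 and the trifluoromethyl group keep all their bonds. All six changes belong to the same step. At the saddle point the reacting atoms H3, O5, C4, O2, C1 and C3 form a ring of six atoms.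

Energies are electronic, at B3LYP-D3(BJ)/def2-SVP in the gas phase, counted from the minimum at the reactant end of the path; how far a bond has come means the share made of its change in Wiberg bond order between the path's two ends. The barrier comes to 47.6 kcal/mol, the reaction energy to +12.9 kcal/mol. At the saddle point H3-O5 measures 1.22 Å (bond order 0.44), H3-C3 measures 1.40 Å (bond order 0.38) and C1-O2 measures 1.88 Å (bond order 0.46). 55%: so far, on the mean, the three forming and breaking bonds have come at the saddle point; over 68 steps of the class, computed alike, the median is 53%, and the middle eight tenths run from 50% to 55%: this step lies at the upper edge of that span, within a point of its end. Cut in two at their median reaction energy, +9.2 kcal/mol, these steps part so: the less uphill half has its saddle points at a median of 52%, the other half at 54%: 2 points apart, the less uphill half the less far along, but step by step the tie is weak (a correlation of +0.36 between reaction energy and progress; under +0.50): in this class the two halves do not part clearly; this step is of the more uphill half. Beside two other classes computed alike, from the most downhill on, each with its median reaction energy and the median of how far the bonds have come at its saddle points: 229 steps of the kind a diimide reduction of an alkene: -71.4 kcal/mol, 21%; 219 steps of the kind a Diels-Alder reaction of an azine with an alkene: -6.8 kcal/mol, 42%; this step's own class, 68 steps: +9.2 kcal/mol, 53%. In this step's class the bonds have come within 3 points of the class's median in eight of ten or more of the steps: so much to allow for on a next step of the class. At the more reliable ωB97M-V/def2-TZVP the median reaction energy for the Diels-Alder reaction of an azine with an alkene would be about -13 kcal/mol in place of -6.8 kcal/mol.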